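`C[C:6](C)=[N:7][CH:5](N)[CH:3](C)[CH3:2]`

A: C6 carries two methyl groups and a double bond to N7. N7 is joined by a single bond to C5, and C5 carries an amino group and one hydrogen. Next to C5 stands C3, which bears one hydrogen and two methyl carbons. One of those methyl carbons is labelled C2, and one of its hydrogens is named H2.

B: And the step as drawn?

A: It is written as `C[C:6](C)=[N:7][CH:5](N)[CH:3](C)[CH3:2]>>C[CH:6](C)/[N:7]=[CH:5]\N.C[CH:3]=[CH2:2]`.

B: Which bonds does that drawing ask for?

A: H2 leaves C2 and ends on C6: C2-H2 breaks and C6-H2 forms. C5-C3 breaks as well. C3-C2 rises to a double bond, and that carbon pair ends up in propene. C5-N7 rises to a double bond, and C6-N7 drops to a single bond. The other fragment keeps the amino group on C5.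

B: How many atoms are in the ring of reacting atoms?

A: Walk from C2 through C3, C5, N7 and C6 to H2 and back to C2, and you have a ring of six atoms.

B: What would one expect from the structures alone?

A: The forecaster reasoned that the electrons would move around that closed loop. It expected a single transition state and no intermediate, with the step running in one stage.

B: And the height of the barrier?

A: The forecaster thought that the amino lone pair would delocalize into the new conjugated unit and lower the transition state. It reasoned that N7 would polarize the double bond enough for hydrogen delivery to C6. The forecaster thought that the two methyl groups on C6 would do nothing to help that carbon accept a hydrogen. It judged that breaking the carbon-carbon bond should still be the costly part.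

B: What about the sequence of the hydrogen's two bonds, and the place of the saddle point on the path?

A: The forecaster expected C2-H2 to change before C6-H2. It reasoned that C2-H2 should already be stretched while C6-H2 was forming. The forecaster pictured the transition state roughly midway. It thought the hydrogen shift would lean toward the product and the carbon-carbon distance toward the reactant. It concluded that the transition state would be central overall.

B: Then let us turn to the calculation. What are its terms?

A: What follows is electronic energy at B3LYP-D3(BJ)/def2-SVP in the gas phase wherever nothing else is named, with each barrier counted from the minimum at the reactant end of the path. Charges are IAO charges and bond orders are Wiberg bond orders in the IAO basis.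

B: What do C6-H2, C2-H2 and C5-C3 look like at the top of the climb?

A: The transition state lies at 55% of the stretch of the path in which the bonds change. 55% into the stretch of the path in which the bonds change, the electronic energy at B3LYP-D3(BJ)/def2-SVP in the gas phase stands at 52.5 kcal/mol above the minimum at the reactant end of the path; C6-H2 is 1.47 Å long (bond order 0.36), C2-H2 is 1.30 Å long (0.55), C5-C3 is 2.43 Å long (0.28).

B: How high is that as a barrier?

A: The climb comes out as a barrier of 52.5 kcal/mol in electronic energy above the minimum at the reactant end of the path at B3LYP-D3(BJ)/def2-SVP in the gas phase. Beside it stands a barrier of 62.5 kcal/mol in electronic energy above the minimum at the reactant end of the path at ωB97M-V/def2-TZVP//B3LYP-D3(BJ)/def2-SVP in the gas phase. The blind forecast of 38.0 kcal/mol for the barrier in electronic energy above the minimum at the reactant end of the path at B3LYP-D3(BJ)/def2-SVP in the gas phase was 14.5 kcal/mol too low.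

B: How many stages does the path have?

A: The blind forecast that the path would run in one stage holds: the path runs in one stage. As for where the saddle point sits, the forecast that the transition state would be central holds: judged by how far the bond changes have come, the transition state is central.

B: Do the bonds change together or one after the other?

A: C5-C3 reaches half of its change at 41% of the stretch of the path in which the bonds change. C2-H2 reaches half of its change at 57% of that stretch, and C6-H2 reaches half of its change at 58% of that stretch. C5-C3 is further along than C6-H2 at the transition state, and at the transition state, C2-H2 is less advanced than C5-C3. The forecast that the hydrogen shift would lean toward the product and the carbon-carbon distance toward the reactant therefore does not hold. C2-H2 and C6-H2 are about equally far along at the transition state. For the two bonds at H2, the blind forecast that C2-H2 would change before C6-H2 along the path stays open: the calculation does not settle it.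

B: What do the same three bonds look like at the far side of the stretch?

A: 98% into the stretch of the path in which the bonds change, the electronic energy at B3LYP-D3(BJ)/def2-SVP in the gas phase stands at 29.8 kcal/mol above the minimum at the reactant end of the path; C6-H2 is 1.10 Å long (bond order 0.85), C2-H2 is 1.89 Å long (0.06), C5-C3 is 2.81 Å long (0.02). At 98% of that stretch the path is not yet at its end: the energy there lies 17.4 kcal/mol above the minimum at the product end of the path. The step comes with a 12.4 kcal/mol reaction energy in electronic energy between the minima at the two ends of the path at B3LYP-D3(BJ)/def2-SVP in the gas phase.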